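At the reactant end of the path stand the two partners, the nitrile sulfide `CC(=O)Oc1ccc([C:8]#[N+:2][S-:6])cc1` and the alkene `CO[CH:9]=[CH2:4]`; the product as drawn is `CO[C@@H:9]1[C:8](c2ccc(OC(C)=O)cc2)=[N:2][S:6][CH2:4]1`.

The step drawn here, read from left to right, is a 1,3-dipolar cycloaddition of a nitrile sulfide to an alkene.

In the nitrile sulfide a benzene ring carries, at opposite positions, an ester group bound through its oxygen and the chain of C8, N2 and S6. C8 is the ring-bound carbon, joined to N2 by a triple bond. N2 carries the formal positive charge, and S6, at the end of the chain, the formal negative charge. In the alkene C9 bears a methoxy group and is joined by a double bond to C4, a methylene end.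

Reading the two sides against each other, two bonds form: C8-C9 and S6-C4. They link the two ends of the chain to the two alkene carbons, so a ring closes. The chain supplies three ring atoms, and C9 and C4 supply the other two. The product holds a five-membered ring of three carbons, one nitrogen and one sulfur. C9-C4 drops to a single bond, and C8-N2 is drawn double on the right-hand side where it is drawn triple on the left. On the right-hand side S6 is joined to N2 and C4, while C9 is joined to C8, C4 and the methoxy oxygen.

Two conventions hold for the numbers of this step. Barriers are counted from the complex of the two partners; unless something else is named they are given in electronic energy, in the gas phase, at B3LYP-D3(BJ)/def2-SVP. Charges are IAO charges and bond orders are Wiberg bond orders in the IAO basis.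

Where does the transition state lie? The transition state lies at 39% of the stretch of the path in which the bonds change. How far have C8-C9 and S6-C4 come at that point? At 39% of the stretch of the path in which the bonds change the electronic energy at B3LYP-D3(BJ)/def2-SVP in the gas phase is 16.9 kcal/mol above the complex of the two partners, with C8-C9 at 2.19 Å (bond order 0.32), S6-C4 at 2.65 Å (0.30). Does this transition state count as early or late? Judged by how far the bond changes have come, the transition state is early.

How high is the barrier? The calculation arrives at a barrier in electronic energy above the complex of the two partners at B3LYP-D3(BJ)/def2-SVP in the gas phase that comes to 16.9 kcal/mol. Beside it stands a barrier in electronic energy above the complex of the two partners at ωB97M-V/def2-TZVP//B3LYP-D3(BJ)/def2-SVP in the gas phase that comes to 19.9 kcal/mol.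

Along the path the bonds change in one stage. C8-C9 and S6-C4 are again the bonds to look at, in the part of the path beyond the transition state. At 97% of the stretch of the path in which the bonds change the electronic energy at B3LYP-D3(BJ)/def2-SVP in the gas phase is 17.8 kcal/mol below the complex of the two partners, with C8-C9 at 1.60 Å (bond order 0.92), S6-C4 at 2.10 Å (0.89). At 97% of that stretch the path is not yet at its end: the energy there lies 13.1 kcal/mol above the minimum at the product end of the path. The calculation finds a -30.9 kcal/mol reaction energy in electronic energy between the minima at the two ends of the path at B3LYP-D3(BJ)/def2-SVP in the gas phase. B3LYP-D3(BJ)/def2-SVP puts this step's reaction energy too high: on the same geometries ωB97M-V/def2-TZVP gives -40.7 kcal/mol.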